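`C[C:6]1=[C:7](c2ccccc2F)[CH2:1][C:9](=[O:2])[CH2:4]1>>C[C:6]([C:7](c1ccccc1F)=[CH2:1])=[CH2:4].[C-:9]#[O+:2]`

`C[C:6]1=[C:7](c2ncco2)[CH2:1][C:9](=[O:2])[CH2:4]1>>C[C:6]([C:7](c1ncco1)=[CH2:1])=[CH2:4].[C-:9]#[O+:2]`

The two reactions drawn here belong to one class: read from left to right, each is a cheletropic loss of carbon monoxide from a cyclic ketone to a diene.

The ring is common to the 2-fluorophenyl member and the oxazol-2-yl member: each reactant is a five-membered cyclic ketone with one carbon-carbon double bond in the ring and a methyl group on that double bond. Around the ring stand C9, which carries the carbonyl oxygen O2, then the methylene carbon C4, then C6, which bears the methyl group, then C7, then the methylene carbon C1, which is bonded to C9. Two bonds break in each reaction, C1-C9 and C4-C9, and as drawn none forms. C9 departs with O2 as carbon monoxide, one of the two products in both cases. Within the remaining four-carbon chain, C1-C7 rises to a double bond, C6-C4 rises to a double bond and C7-C6 drops to a single bond; in the departing carbon monoxide, C9-O2 rises to a triple bond. The other product is a diene with C1 and C4 as its methylene ends. The one group that differs stands on C7: the 2-fluorophenyl member has a benzene ring with fluorine on the carbon next to the point of attachment, and the oxazol-2-yl member has an oxazole ring joined through the carbon between its nitrogen and oxygen. C7 takes part in neither broken bond; it is the neighbour of C1, one end of C1-C9.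

Electronic energy and the level B3LYP-D3(BJ)/def2-SVP hold for every barrier here; both media are asked on one set of geometries, optimised in the gas phase; for either member a barrier is the height above the reactant at its lowest located minimum; at 1.0 kcal/mol or less a gap counts as too close to call. For the 2-fluorophenyl member the barrier in the gas phase is 55.8 kcal/mol, for the oxazol-2-yl member it is 56.8 kcal/mol, a gap of 1.0 kcal/mol: too close to call. The 2-fluorophenyl member's barrier stands at 57.0 kcal/mol and the oxazol-2-yl member's at 58.2 kcal/mol in a conductor-like polarizable continuum model of toluene, a gap of 1.2 kcal/mol with the 2-fluorophenyl member as the lower. Between the gas phase and the conductor-like model of toluene the two barriers move by +1.2 kcal/mol (the 2-fluorophenyl member) and +1.4 kcal/mol (the oxazol-2-yl member); the gap between the two, counted as the oxazol-2-yl member's barrier less the 2-fluorophenyl member's, changes from +1.0 kcal/mol to +1.2 kcal/mol, by 0.2 kcal/mol. Over 320 counted pairs, made of 264 reactions of this class, a single barrier moves by a median of 1.1 kcal/mol, the gap of a pair by a median of 0.1 kcal/mol, signs left aside; eight of ten gaps keep within 0.3 kcal/mol; the order that is called in the gas phase, in 131 pairs, stands in the conductor-like model of toluene in 122, is turned round in none and is too close to call in 9; this pair is among those counted. As for a further pair of this class, the gap in the conductor-like model of toluene is usually found within 0.3 kcal/mol of the gap in the gas phase; against a gap's 0.1 kcal/mol, a barrier's own median move is 1.1 kcal/mol: twice as much or more; these numbers are on the change of medium alone, not on how true the continuum model is. With 0.2 kcal/mol, the move of this pair's gap lies within the 0.3 kcal/mol that eight of ten keep; and an order that cannot be called in the gas phase is called in the conductor-like model of toluene: the lower barrier is the 2-fluorophenyl member's.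

How often such an estimate holds was counted on some computed cases of the class; for further cases it may hold less often.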